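Notes to self on the bromodiene plus fluoroquinone cycloaddition. The forecaster could see the drawn structures, the bonds that change, the level and the medium. It could see no number from the calculation: no energy, no length, no bond order.

Names before anything else: partner A is `[CH2:4]=[CH:7]/[CH:2]=[CH:9]/Br`, which bears C2, C4, C7 and C9, and partner B is `O=C1C=CC(=O)[C:8](F)=[CH:6]1`, which bears C6 and C8. The whole step reads `Br/[CH:9]=[CH:2]/[CH:7]=[CH2:4].O=C1C=CC(=O)[CH:6]=[C:8]1F>>O=C1C=CC(=O)[C@H:6]2[C@@H:9](Br)[CH:2]=[CH:7][CH2:4][C@@:8]12F`. Off the drawing, C4-C8 forms and C9-C6 forms, so a new six-membered ring is closed in the product. C4-C7 drops to a single bond, C2-C9 drops to a single bond, and C8-C6 drops to a single bond, while C7-C2 rises to a double bond. Bromine stands on C9 and fluorine on C8. C4 is the methylene end of partner A. C6 and C8 each have a carbonyl carbon as neighbour. The transition state is the endo one, with the reacting atoms in a ring of six.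

Now the forecast, kept brief. The forecaster reasoned that partner B is strongly electron-poor, since both carbons of its reacting double bond are conjugated to carbonyl groups and fluorine pulls further density away. It reasoned that bromine neither strongly activates nor deactivates partner A. It also thought that partner A must pay something to reach the cisoid shape. The barrier was therefore expected to lie clearly below that of an unactivated pair.

For the lengths, the forecaster argued that fluorine pushes electrophilic character away from C8 and onto C6, which is probably mistaken, since fluorine as a π donor tends to leave its own carbon, C8, the more electrophilic of the two. It judged C9 to be the more nucleophilic-looking carbon of partner A, probably also mistakenly, since bromine as a weak π donor favours the far end, C4. On those premises, the bond from C9 to C6 should be the shorter of the two, and the bond from C4 to C8 should be the longer. For the position, the forecaster thought both new bonds would still be some way from their final values, yet it pictured both partners as already noticeably bent. It concluded that the transition state would be central.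

On to the optimised saddle point, geometry before energy. It has a single imaginary frequency of 465i cm-1, and along the path the bonds change in one stage. The methylene end comes in with C4-C8 at 2.15 Å at the transition state. The forecast of 2.38 Å for C4-C8 came out 0.23 Å too long. The bromine-bearing end shows C9-C6 at 2.26 Å. For that second contact, the forecast of 2.16 Å for C9-C6 came out 0.10 Å too short, which counts as a hit. Side by side, C4-C8 at the transition state, 2.15 Å, is shorter than C9-C6, 2.26 Å. The forecast that C9-C6 would be the shorter bond does not hold.

A word on definitions for what comes next: bond orders are Wiberg bond orders in the IAO basis and charges are IAO charges, at B3LYP-D3(BJ)/def2-SVP. Charge moves between the partners: partner A has given up 0.16 e of charge at the transition state. In the frontier orbitals, the gap from the HOMO of partner B to the LUMO of partner A at B3LYP-D3(BJ)/def2-SVP, 6.5 eV, is larger than the gap from the HOMO of partner A to the LUMO of partner B at B3LYP-D3(BJ)/def2-SVP, 2.6 eV.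

Then the energies. The convention for these notes: what follows is electronic energy at ωB97M-V/def2-TZVP on geometries from B3LYP-D3(BJ)/def2-SVP in the gas phase wherever nothing else is named, with each barrier counted from the separated molecules. The products end of the step comes with a reaction energy of -45.2 kcal/mol in electronic energy between the separate, relaxed molecules of the two sides at ωB97M-V/def2-TZVP//B3LYP-D3(BJ)/def2-SVP in the gas phase. Worth keeping for later is the spread over functionals: with the saddle point and the minima on both sides kept as optimised at B3LYP-D3(BJ)/def2-SVP, the barrier in electronic energy above the separated molecules in the gas phase comes to 9.7 kcal/mol at B3LYP-D3(BJ)/def2-SVP, 23.6 kcal/mol at B3LYP/6-31G(d), 11.3 kcal/mol at PBE0-D3(BJ)/def2-TZVP, 19.3 kcal/mol at ωB97X-D/def2-TZVP and 16.7 kcal/mol at ωB97M-V/def2-TZVP. Concerning the height of the saddle point, the blind forecast of 14.0 kcal/mol for the barrier in electronic energy above the separated molecules at ωB97M-V/def2-TZVP//B3LYP-D3(BJ)/def2-SVP in the gas phase came out 2.7 kcal/mol too low.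

What remains is where the saddle point sits along the change in bonding. In bond order terms, C4-C8 stands at 39% of its change in bond order at the transition state, and C9-C6 stands at 34% of its change in bond order. Pooled, on average the two forming bonds stand at 36% of their change in bond order. The calculation also assigns a synchronicity of 0.93 at the transition state. As to position, the blind forecast that the transition state would be central does not hold: the saddle point is early.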